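Trust the drawing and nothing more: `Cl[C:4]#[N+:8][N-:3]c1ccccc1.CS(=O)(=O)[C:9]#[N:2]>>CS(=O)(=O)[c:9]1[n:3](-c2ccccc2)[n:8][c:4](Cl)[n:2]1`. In `Cl[C:4]#[N+:8][N-:3]c1ccccc1` a chlorine sits on C4 and a phenyl ring on N3, and N8 stands between those two atoms, with the formal plus on N8 and the formal minus on N3. C4 is joined to N8 by a triple bond. In `CS(=O)(=O)[C:9]#[N:2]` a methylsulfonyl group sits on C9, and C9 is joined to N2 by a triple bond as well. As drawn, from left to right, this step is a 1,3-dipolar cycloaddition of a nitrile imine to a nitrile.

The drawing shows which atoms must meet: N2 has to reach C4, and C9 has to reach N3. Two bonds form, C4-N2 and N3-C9. The ring of `CS(=O)(=O)c1nc(Cl)nn1-c1ccccc1` has five atoms. The chlorine, the phenyl ring and the methylsulfonyl group stay on the atoms that carried them. The drawing leaves three things open: where the transition state lies, how high it stands, and whether the two new bonds keep pace.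

Where on the path does the transition state lie? The transition state lies at 29% of the stretch of the path in which the bonds change. A place on the stretch leaves the bonds themselves unread. Here, by bond order is meant the Wiberg bond order in the IAO basis. How far have C4-N2 and N3-C9 moved at that saddle point? The two forming bonds have made 14% of their change in bond order at the transition state, on average: by that measure (under 40% early, over 60% late) it is early; where it lies on the way, in per cent of the stretch, is another measure. Does either of them stand in front of the other there? N3-C9 and C4-N2 are about equally far along at the transition state.

Now the height of that saddle point, where the drawing falls silent. Barriers are counted from the complex of the two partners; unless something else is named they are given in electronic energy, in the gas phase, at B3LYP-D3(BJ)/def2-SVP. How high does it stand? The calculation gives a barrier in electronic energy above the complex of the two partners at B3LYP-D3(BJ)/def2-SVP in the gas phase that comes to 4.1 kcal/mol. Right beside it stands a barrier in electronic energy above the complex of the two partners at ωB97M-V/def2-TZVP//B3LYP-D3(BJ)/def2-SVP in the gas phase that comes to 6.2 kcal/mol.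

What has become of C4-N2 and N3-C9 beyond the saddle point? At 51% of the stretch of the path in which the bonds change the electronic energy at B3LYP-D3(BJ)/def2-SVP in the gas phase is 0.7 kcal/mol above the complex of the two partners, with C4-N2 at 2.05 Å (bond order 0.42), N3-C9 at 2.00 Å (0.43). Do the two new bonds change one after the other, or together? Along the path N3-C9 and C4-N2 change together. Where does each of them reach half of its change? C4-N2 reaches half of its change at 64% of the stretch of the path in which the bonds change, and N3-C9 reaches half of its change at 64% of that stretch. As for the profile, the path has a single stage.

And how short do C4-N2 and N3-C9 get within that stretch? At 98% of the stretch of the path in which the bonds change the electronic energy at B3LYP-D3(BJ)/def2-SVP in the gas phase is 60.5 kcal/mol below the complex of the two partners, with C4-N2 at 1.43 Å (bond order 1.21), N3-C9 at 1.44 Å (1.18). At 98% of that stretch the path is not yet at its end: the energy there lies 25.1 kcal/mol above the minimum at the product end of the path. The calculation has a reaction energy in electronic energy between the minima at the two ends of the path at B3LYP-D3(BJ)/def2-SVP in the gas phase that comes to -85.6 kcal/mol.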